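The reactant `C[C@:6]1(C(F)F)[CH2:1][C:4](=O)[O:8]1` is a four-membered ring. C6 carries a methyl group and a difluoromethyl group and is bonded to the ring oxygen O8. C1 is a methylene carbon sitting between C6 and the carbonyl carbon C4. The bonds C1-C4 and C6-O8 break. C1-C6 rises to a double bond in the alkene `C=C(C)C(F)F`, and O8-C4 rises to a double bond in `O=C=O`.

What should the groups on C6 do to the barrier? The forecaster pictured a twisted transition state with partial positive charge at C6. It reasoned that the methyl group would stabilise that charge and that the difluoromethyl group would roughly cancel the benefit. The forecaster expected no special assistance at C1 since that carbon bore only hydrogens. The forecaster concluded that the barrier should sit close to that of a plainly substituted ring of this size and slightly below it. For the overall step, the forecaster reasoned that the two ring bonds would be traded for two new double bonds. It expected relief of the small ring and the stability of carbon dioxide to make the step clearly downhill.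

On to energies: the level is ωB97M-V/def2-TZVP//B3LYP-D3(BJ)/def2-SVP in the gas phase and the energies are given in electronic energy, unless something else is named; a barrier is counted from the reactant at its lowest located minimum. The calculation gives the step a 43.2 kcal/mol barrier in electronic energy above the reactant at its lowest located minimum at ωB97M-V/def2-TZVP//B3LYP-D3(BJ)/def2-SVP in the gas phase. The blind forecast of 38.0 kcal/mol for the barrier in electronic energy above the reactant at its lowest located minimum at ωB97M-V/def2-TZVP//B3LYP-D3(BJ)/def2-SVP in the gas phase came out 5.2 kcal/mol too low.

With zero-point energy included, the step has a 40.7 kcal/mol barrier in electronic energy with zero-point energy above the reactant at its lowest located minimum at ωB97M-V/def2-TZVP//B3LYP-D3(BJ)/def2-SVP in the gas phase. The enthalpy count comes to a 41.1 kcal/mol barrier in enthalpy above the reactant at its lowest located minimum at ωB97M-V/def2-TZVP//B3LYP-D3(BJ)/def2-SVP in the gas phase.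

The free energy of activation is the free-energy difference between the saddle point and the starting minimum, at a stated temperature and standard state. The harmonic treatment yields a 40.1 kcal/mol barrier in free energy (harmonic, 1 atm) above the reactant at its lowest located minimum at ωB97M-V/def2-TZVP//B3LYP-D3(BJ)/def2-SVP in the gas phase. Swapping the standard state, the harmonic count stands at a 40.1 kcal/mol barrier in free energy (harmonic, 1 M) above the reactant at its lowest located minimum at ωB97M-V/def2-TZVP//B3LYP-D3(BJ)/def2-SVP in the gas phase. Handling the low modes separately gives a count of a 40.2 kcal/mol barrier in free energy (low modes after Grimme, 1 atm) above the reactant at its lowest located minimum at ωB97M-V/def2-TZVP//B3LYP-D3(BJ)/def2-SVP in the gas phase. Swapping the standard state there leaves a 40.2 kcal/mol barrier in free energy (low modes after Grimme, 1 M) above the reactant at its lowest located minimum at ωB97M-V/def2-TZVP//B3LYP-D3(BJ)/def2-SVP in the gas phase.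

The count can also start from the minimum at the reactant end of the path, and from there the calculation has a 43.2 kcal/mol barrier in electronic energy above the minimum at the reactant end of the path at ωB97M-V/def2-TZVP//B3LYP-D3(BJ)/def2-SVP in the gas phase.

For the whole step, the computed result is a -7.4 kcal/mol reaction energy in electronic energy between the separate, relaxed molecules of the two sides at ωB97M-V/def2-TZVP//B3LYP-D3(BJ)/def2-SVP in the gas phase. The blind forecast of -15.0 kcal/mol for the reaction energy in electronic energy between the separate, relaxed molecules of the two sides at ωB97M-V/def2-TZVP//B3LYP-D3(BJ)/def2-SVP in the gas phase came out 7.6 kcal/mol too low.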